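In `O=Cc1ccc([C:6]#[N+:7][S-:1])cc1.C[CH:2]=[CH2:8]>>C[C@@H:2]1[C:6](c2ccc(C=O)cc2)=[N:7][S:1][CH2:8]1`, C6 carries a benzene ring with a formyl group in the para position, N7 next to it bears the formal positive charge, and the terminal S1 bears the formal negative charge. On the alkene, C2 carries a methyl group and C8 is the methylene end. As drawn, from left to right, this step is a 1,3-dipolar cycloaddition of a nitrile sulfide to an alkene. C6-C2 and S1-C8 form in this step, C2-C8 drops to a single bond, and C6-N7 drops to a double bond. The product `C[C@H]1CSN=C1c1ccc(C=O)cc1` holds a five-membered ring.

The forecaster reasoned that the nitrile sulfide was a short-lived dipole of high energy. It expected the step to run downhill since two new sigma bonds would be paid for by losing only one carbon-carbon pi bond and a weak sulfur-nitrogen pi interaction, a mistaken tally, because the dipole as drawn loses a carbon-nitrogen pi bond. It reasoned that the para-formyl group should lower the acceptor level of the dipole and pair it well with propene. The forecaster expected the methyl group beside the aryl-bearing carbon to make this path somewhat harder than the alternative one.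

What follows is electronic energy at ωB97M-V/def2-TZVP on geometries from B3LYP-D3(BJ)/def2-SVP in the gas phase wherever nothing else is named, with each barrier counted from the separated molecules. The calculation finds a barrier in electronic energy above the separated molecules at ωB97M-V/def2-TZVP//B3LYP-D3(BJ)/def2-SVP in the gas phase that comes to 10.2 kcal/mol. The blind forecast of 10.0 kcal/mol for the barrier in electronic energy above the separated molecules at ωB97M-V/def2-TZVP//B3LYP-D3(BJ)/def2-SVP in the gas phase was 0.2 kcal/mol too low, which counts as a hit.

The same saddle point can be quoted in other kinds of energy. With the zero-point term included, the computed value is a barrier in electronic energy with zero-point energy above the separated molecules at ωB97M-V/def2-TZVP//B3LYP-D3(BJ)/def2-SVP in the gas phase that comes to 11.2 kcal/mol. Enthalpy gives a barrier in enthalpy above the separated molecules at ωB97M-V/def2-TZVP//B3LYP-D3(BJ)/def2-SVP in the gas phase that comes to 10.7 kcal/mol.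

The quantity that enters the rate of a step is the reversible work, at fixed temperature and pressure, of carrying the starting point to the transition state. The harmonic treatment gives a barrier in free energy (harmonic, 1 atm) above the separated molecules at ωB97M-V/def2-TZVP//B3LYP-D3(BJ)/def2-SVP in the gas phase that comes to 23.5 kcal/mol. Going from electronic energy to free energy (harmonic, 1 atm) at B3LYP-D3(BJ)/def2-SVP in the gas phase raises the barrier, counted from the separated molecules, by 13.3 kcal/mol. A separate treatment of the low modes gives a barrier in free energy (low modes after Grimme, 1 atm) above the separated molecules at ωB97M-V/def2-TZVP//B3LYP-D3(BJ)/def2-SVP in the gas phase that comes to 24.0 kcal/mol. The other standard state gives a barrier in free energy (harmonic, 1 M) above the separated molecules at ωB97M-V/def2-TZVP//B3LYP-D3(BJ)/def2-SVP in the gas phase that comes to 21.6 kcal/mol. Both changes at once give a barrier in free energy (low modes after Grimme, 1 M) above the separated molecules at ωB97M-V/def2-TZVP//B3LYP-D3(BJ)/def2-SVP in the gas phase that comes to 22.1 kcal/mol.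

The count can also start from the complex that the two partners form, the minimum at the reactant end of the path. Here the calculation has a barrier in electronic energy above the complex of the two partners at ωB97M-V/def2-TZVP//B3LYP-D3(BJ)/def2-SVP in the gas phase that comes to 15.6 kcal/mol. The same saddle point then shows a barrier in free energy (harmonic, 1 atm) above the complex of the two partners at ωB97M-V/def2-TZVP//B3LYP-D3(BJ)/def2-SVP in the gas phase that comes to 18.3 kcal/mol.

The step leads to the ring. It delivers a -53.2 kcal/mol reaction energy in electronic energy between the separate, relaxed molecules of the two sides at ωB97M-V/def2-TZVP//B3LYP-D3(BJ)/def2-SVP in the gas phase. The blind forecast of -42.0 kcal/mol for the reaction energy in electronic energy between the separate, relaxed molecules of the two sides at ωB97M-V/def2-TZVP//B3LYP-D3(BJ)/def2-SVP in the gas phase was 11.2 kcal/mol too high. The path has a -47.7 kcal/mol reaction energy in electronic energy between the minima at the two ends of the path at ωB97M-V/def2-TZVP//B3LYP-D3(BJ)/def2-SVP in the gas phase.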